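`C[N-:8][N+:7]#[C:6]c1ccccc1.C[N:2]=[CH2:1]`

Take the ring of five reacting atoms at the saddle point, N8, N7, C6, N2 and C1 in that sequence around, and read it off the reaction as drawn: `C[N-:8][N+:7]#[C:6]c1ccccc1.C[N:2]=[CH2:1]>>C[N:8]1[N:7]=[C:6](c2ccccc2)[N:2](C)[CH2:1]1`. As drawn, from left to right, this step is a 1,3-dipolar cycloaddition of a nitrile imine to an imine.

What are the two molecules you are looking at? The one on the left, `C[N-:8][N+:7]#[C:6]c1ccccc1`, is the nitrile imine, and its reacting part is a chain of three atoms: N8, N7 and C6. As drawn, N8 carries a formal negative charge and N7 a formal positive charge. N7 is joined to C6 by a triple bond and to N8 by a single bond. The other molecule, `C[N:2]=[CH2:1]`, is the imine, with a double bond between N2 and C1.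

What do the reacting atoms bear? Walk along the chain with me. N8 bears a methyl group. N7 bears no group at all: its two neighbours are N8 and C6. C6 bears a phenyl group, and none of the atoms of that group is one of the five reacting atoms. Now the imine. N2 bears a methyl group, and C1 is a methylene end, with two hydrogens as its sole substituents. You have, then, methyl groups on both N8 and N2, a phenyl group on C6, and hydrogens alone on C1.

Which bonds must change? Two bonds form between the partners. C6-N2 forms, joining the carbon end of the nitrile imine to the nitrogen of the imine. N8-C1 forms, joining the nitrogen end of the nitrile imine to the methylene end of the imine. And which bonds break? None breaks outright. C6-N7 drops to a double bond, and N2-C1 drops to a single bond. N8-N7 is drawn as a single bond on both sides of the arrow.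

What do you end up with? The product, `C[N:8]1[N:7]=[C:6](c2ccccc2)[N:2](C)[CH2:1]1`, is a single molecule with a ring of five atoms, and it carries no formal charge. In that ring C1 stands between N2 and N8, and the one double bond joins C6 and N7. The phenyl group stays on C6, and the methyl groups stay on N8 and N2.

How far a bond has come means the share that it has made of its change in Wiberg bond order between the path's two ends; energies are electronic, at B3LYP-D3(BJ)/def2-SVP, in the gas phase, counted from the complex of the two partners. 6.3 kcal/mol is the barrier, -54.2 kcal/mol the reaction energy. At the saddle point C6-N2 measures 2.16 Å (bond order 0.25) and N8-C1 measures 2.49 Å (bond order 0.17). At the saddle point the two forming bonds have come 20% of their way on the mean; its class, 39 steps computed alike, has a median of 21%, with eight of ten from 19% to 24%: this step lies at the lower edge of that span, within a point of its end. These steps split at their median reaction energy, -52.4 kcal/mol: the more downhill half has its saddle points at a median of 20%, the other half at 22%: 2 points apart, the more downhill half the less far along, but step by step the tie is weak (a correlation of +0.39 between reaction energy and progress; under +0.50): in this class the two halves do not part clearly; this step is of the more downhill half. Beside two other classes computed alike, from the most downhill on, each with its median reaction energy and the median of how far the bonds have come at its saddle points: this step's class, 39 steps: -52.4 kcal/mol, 21%; a cycloreversion of a primary ozonide to a carbonyl oxide and a carbonyl compound, 32 steps: -10.1 kcal/mol, 54%; an electrocyclic ring opening of a cyclobutene, 210 steps: -9.5 kcal/mol, 45%. Eight of ten or more of the steps of this step's class keep within 3 points of its median; allow for as much on a next step of the class.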